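Look at the groups in this reaction, left of the arrow: `CO[C@@H:2]1[C:7](=O)[CH:1]=[C:9]1O[Si](C)(C)C>>CO/[CH:2]=[C:9](\O[Si](C)(C)C)[CH:1]=[C:7]=O`. What sits on C2? A methoxy group and one hydrogen. And what stands next to C2? On one side stands C7, the carbonyl carbon, with its oxygen doubly bonded; on the other stands C9, which carries the trimethylsilyloxy group. C9 is doubly bonded to C1, and C1 carries one hydrogen and is joined to C7. Count round and you are back where you began: the reactant is a ring of four carbons.

Now go right of the arrow. Where is the ring? Gone, and you can name the bond that went: C7-C2 breaks. Count the atoms on both sides and you find nothing lost and nothing gained: the product is an isomer of the reactant, an open chain running C2, C9, C1, C7.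

What has become of the other ring bonds? C7-C1 rises to a double bond, C9-C2 rises to a double bond, and C1-C9 drops to a single bond. You can draw all of this with two curly arrows: the pair of C7-C2 moves in between C2 and C9, and the second pair of C1-C9 moves in between C1 and C7. Now check each atom. C7 has two double bonds, one to C1 and one to its oxygen, and it has no other neighbour. C2 keeps its methoxy group and its hydrogen, C9 keeps its trimethylsilyloxy group, and C1 keeps its hydrogen. One bond breaks, no bond forms, and every change stays among the four ring carbons. What does this opening cost?

Energies are electronic, at B3LYP-D3(BJ)/def2-SVP; the barrier is counted from the minimum at the reactant end of the path; each number in a solvent rests on single points at the gas-phase geometries and is set against the gas phase; 0.5 kcal/mol or less counts as about the same. The step in question is the opening of the ring at C7-C2. For that opening the calculation gives a barrier of 20.3 kcal/mol in the gas phase. For acetonitrile, the conductor-like model raises the barrier by 2.2 kcal/mol; SMD raises it by 2.5 kcal/mol. For toluene, the conductor-like model raises the barrier by 1.2 kcal/mol; SMD raises it by 1.7 kcal/mol. In the conductor-like model the barrier comes out 1.0 kcal/mol higher in acetonitrile than in toluene. Charges are IAO charges. The labelled atoms are C1, the ring carbon bearing hydrogen; C2, the carbon bearing the methoxy group; C7, the carbonyl carbon; and C9, the carbon bearing the trimethylsilyloxy group; at them C7-C2 breaks, C7-C1 and C9-C2 rise to double bonds, and C1-C9 drops to a single bond. At the transition state the labelled atoms bear about as much charge, signs aside, as at the reactant end of the path. In every 100 steps computed alike whose labelled atoms bear about as much charge, signs aside, at the transition state, acetonitrile in the conductor-like model lowers the barrier in 51, raises it in 16 and leaves it about the same in 33: this step belongs to the 16 with the higher barrier; in SMD acetonitrile raises this step's barrier.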